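`CCOC(=O)[C@@:2]1(C)[CH:8]=[CH:6][CH2:7][S:1]1(=O)=O`

What becomes of C2-S1 and C7-S1 in `CCOC(=O)[C@@:2]1(C)[CH:8]=[CH:6][CH2:7][S:1]1(=O)=O>>CCOC(=O)/[C:2](C)=[CH:8]\[CH:6]=[CH2:7].O=[S:1]=O`, and which bonds take their place?

The step drawn here, read from left to right, is a cheletropic loss of sulfur dioxide from a 3-sulfolene to a diene. The reactant is a five-membered ring with one sulfur and four carbons. S1 carries two oxygens, each drawn with a double bond, and its two ring neighbours are C2 and C7. C2 also holds a methyl group and an ethyl ester group, and the drawing gives it a defined configuration. C7 is a methylene carbon. C8 and C6 each bear one hydrogen and are joined by the ring's double bond, with C8 bonded to C2 and C6 bonded to C7. Two bonds break, C2-S1 and C7-S1, and no new bond joins atoms that were apart. The bonds between the carbons change in kind: C2-C8 rises to a double bond, C6-C7 rises to a double bond, and C8-C6 drops to a single bond. One product is the open-chain diene, a chain of four carbons running C2, C8, C6, C7, with the methyl and ester groups on C2 and a methylene end at C7. The other product is sulfur dioxide, S1 with its two oxygens alone.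

Each reaction energy is taken between the separate, relaxed molecules of the two sides; both levels are run on one set of geometries, from B3LYP-D3(BJ)/def2-SVP; electronic energies in the gas phase are used throughout. For this step the calculation gives a reaction energy of -4.3 kcal/mol at B3LYP/def2-SVP and of 6.5 kcal/mol at B3LYP-D3(BJ)/def2-SVP: a shift of +10.8 kcal/mol; the two levels give the reaction energy opposite signs. For this class (493 counted steps), the median shift is +7.6 kcal/mol and eight of ten fall between +6.3 kcal/mol and +10.1 kcal/mol; among those counted, this step lies over that span. For a further step in this class, its reaction energy at B3LYP/def2-SVP plus 7.6 kcal/mol stands for the one at B3LYP-D3(BJ)/def2-SVP, with a margin of 2.5 kcal/mol (how far that span reaches from its median); it is the shift's spread that the margin measures: how near either level comes to the true value is another matter. This step by the rule: -4.3 kcal/mol plus 7.6 kcal/mol comes to 3.3 kcal/mol, where B3LYP-D3(BJ)/def2-SVP gives 6.5 kcal/mol, a gap of 3.2 kcal/mol, outside the margin. B3LYP-D3(BJ)/def2-SVP puts this step's reaction energy too low: on the same geometries ωB97M-V/def2-TZVP gives +14.6 kcal/mol.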